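The bonds at issue can be read off the drawn reaction, `Clc1ccc([C:3]#[CH:7])cc1.C[B:2](Cl)[Cl:6]>>C[B:2](Cl)/[C:3](c1ccc(Cl)cc1)=[CH:7]\[Cl:6]`: C3-B2 and C7-Cl6 form, and B2-Cl6 breaks. As drawn, from left to right, this step is a haloboration of an alkyne, boron and the halogen adding to one side over four centres. Four atoms take part in this change: B2, Cl6, C3 and C7. Boron starts with a methyl group and two chlorines; it keeps the methyl group and one chlorine and takes up C3, the alkyne carbon that bears the chlorophenyl ring. The chlorine Cl6 ends on C7, the terminal carbon, which keeps its hydrogen. The triple bond between C3 and C7 becomes the double bond of the product.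

The saddle point and the minima on both sides were optimised at B3LYP-D3(BJ)/def2-SVP in the gas phase, and every other level in this discussion is a single point on those geometries. The geometries stay fixed from here on. How high does this saddle point lie above the separated molecules? What reaction energy stands beside it? And how far do these numbers differ from one level to the next?

What follows is electronic energy at B3LYP-D3(BJ)/def2-SVP in the gas phase, with each barrier counted from the separated molecules, wherever nothing else is named. The reference point for this step is a 17.0 kcal/mol barrier at B3LYP-D3(BJ)/def2-SVP in the gas phase, in electronic energy, above the separated molecules. Beside it stands a -15.2 kcal/mol reaction energy at B3LYP-D3(BJ)/def2-SVP in the gas phase, in electronic energy, between the separate, relaxed molecules of the two sides. Every shift below is counted against that barrier.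

The first two single points change the basis set alone. One of them yields a 16.3 kcal/mol barrier at B3LYP-D3(BJ)/6-31G(d)//B3LYP-D3(BJ)/def2-SVP in the gas phase, in electronic energy, above the separated molecules. Its reaction energy comes out as a -16.6 kcal/mol reaction energy at B3LYP-D3(BJ)/6-31G(d)//B3LYP-D3(BJ)/def2-SVP in the gas phase, in electronic energy, between the separate, relaxed molecules of the two sides. In electronic energy in the gas phase, the change from B3LYP-D3(BJ)/def2-SVP to B3LYP-D3(BJ)/6-31G(d)//B3LYP-D3(BJ)/def2-SVP moves the barrier, counted from the separated molecules, by 0.7 kcal/mol: the two values count as about the same. The other basis set yields a 20.9 kcal/mol barrier at B3LYP-D3(BJ)/def2-TZVP//B3LYP-D3(BJ)/def2-SVP in the gas phase, in electronic energy, above the separated molecules. The reaction energy that goes with it is a -12.1 kcal/mol reaction energy at B3LYP-D3(BJ)/def2-TZVP//B3LYP-D3(BJ)/def2-SVP in the gas phase, in electronic energy, between the separate, relaxed molecules of the two sides. In electronic energy in the gas phase, the change from B3LYP-D3(BJ)/def2-SVP to B3LYP-D3(BJ)/def2-TZVP//B3LYP-D3(BJ)/def2-SVP raises the barrier, counted from the separated molecules, by 3.9 kcal/mol.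

Two further single points keep the basis set of that last level and change the density functional. The first of them brings a 17.0 kcal/mol barrier at PBE0-D3(BJ)/def2-TZVP//B3LYP-D3(BJ)/def2-SVP in the gas phase, in electronic energy, above the separated molecules. For the reaction energy the calculation has a -16.4 kcal/mol reaction energy at PBE0-D3(BJ)/def2-TZVP//B3LYP-D3(BJ)/def2-SVP in the gas phase, in electronic energy, between the separate, relaxed molecules of the two sides. In electronic energy in the gas phase, the change from B3LYP-D3(BJ)/def2-SVP to PBE0-D3(BJ)/def2-TZVP//B3LYP-D3(BJ)/def2-SVP moves the barrier, counted from the separated molecules, by 0.0 kcal/mol: the two values count as about the same. The second brings a 20.5 kcal/mol barrier at ωB97M-V/def2-TZVP//B3LYP-D3(BJ)/def2-SVP in the gas phase, in electronic energy, above the separated molecules. Its reaction energy stands as a -12.2 kcal/mol reaction energy at ωB97M-V/def2-TZVP//B3LYP-D3(BJ)/def2-SVP in the gas phase, in electronic energy, between the separate, relaxed molecules of the two sides. In electronic energy in the gas phase, the change from B3LYP-D3(BJ)/def2-SVP to ωB97M-V/def2-TZVP//B3LYP-D3(BJ)/def2-SVP raises the barrier, counted from the separated molecules, by 3.5 kcal/mol.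

A final single point differs from all the others in functional and basis set alike. That level returns a 21.7 kcal/mol barrier at ωB97X-D/6-311+G(d,p)//B3LYP-D3(BJ)/def2-SVP in the gas phase, in electronic energy, above the separated molecules. The reaction energy there is a -13.0 kcal/mol reaction energy at ωB97X-D/6-311+G(d,p)//B3LYP-D3(BJ)/def2-SVP in the gas phase, in electronic energy, between the separate, relaxed molecules of the two sides. In electronic energy in the gas phase, the change from B3LYP-D3(BJ)/def2-SVP to ωB97X-D/6-311+G(d,p)//B3LYP-D3(BJ)/def2-SVP raises the barrier, counted from the separated molecules, by 4.7 kcal/mol.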